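What barrier does this step have in each of two calculations on one set of geometries, and what is to be allowed for on a next step of its class? In `C[C:6](N)([CH:1]=O)[NH:8][CH:3]=O>>[H]/[N:8]=[C:6](\C)N.O=[CH:3][CH:1]=O`, the reacting carbon C6 bears a methyl group and an amino group beside two reacting neighbours, the aldehyde carbon C1 and the amide nitrogen N8, and N8 in turn bears the formyl carbon C3. What changes in this step is this: a carbon-carbon bond forms, a carbon-carbon bond breaks, a carbon-nitrogen bond breaks and a carbon-nitrogen single bond becomes a double bond; the class of this step holds steps that start from one molecule, taken from two public data sets and computed anew, that share one pattern of such changes with it. The class takes in which changing bonds share an atom and leaves out all else in a structure; in size the members go up to 10 non-hydrogen atoms. The reactant is one open-chain molecule, a formamide whose nitrogen stands on a carbon that carries no hydrogen, with an aldehyde group on that same carbon. Along the chain the reacting atoms run C1, C6, N8, C3, with a carbonyl oxygen and one hydrogen on each end carbon and one hydrogen on N8. C1-C3 forms between the two end carbons of that chain. C6-C1 breaks, N8-C3 breaks, and C6-N8 rises to a double bond. One molecule gives two: in glyoxal C1 now bears C3 in place of C6, and in acetamidine N8 bears C6 and its hydrogen, while C6 bears the double bond to N8 beside the methyl and amino groups. Geometries from B3LYP-D3(BJ)/def2-SVP; on them electronic energies in the gas phase, barriers from the minimum at the reactant end of the path. This step's barrier is 62.7 kcal/mol at B3LYP/def2-SVP and 62.3 kcal/mol at B3LYP-D3(BJ)/def2-SVP: it moves by -0.4 kcal/mol. That move has a median of -0.6 kcal/mol in its class (162 steps computed alike) and runs from -1.7 kcal/mol to +0.2 kcal/mol in eight of ten: this step lies inside that span. Here the allowance outweighs the class's median move, -0.6 kcal/mol; take the barrier at B3LYP/def2-SVP of a next step computed alike and add the median of its class; the barrier at B3LYP-D3(BJ)/def2-SVP should lie within 1.1 kcal/mol of that: eight of ten or more of the counted steps lay inside. If nothing is added, this step's barrier at B3LYP/def2-SVP is 0.4 kcal/mol off the one at B3LYP-D3(BJ)/def2-SVP; the sum with the median, 62.1 kcal/mol, is 0.2 kcal/mol off, within the allowance. This step is itself among the 162 steps counted.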